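Start with me at the reactant end of the path, where every bond still stands as drawn. Here is the reaction, with labels on the reacting atoms: `c1ccc([C:7]#[N+:6][S-:1])cc1.C[CH:3]=[CH2:2]>>C[C@H:3]1[C:7](c2ccccc2)=[N:6][S:1][CH2:2]1`.

Take the left side first. You have a phenyl ring on C7, C7 is drawn triple to N6, and N6 carries S1. Notice the formal charges: plus on N6, minus on S1. So C7, N6 and S1 make a chain of three atoms. The second molecule is small: a methyl group on C3, and C3 drawn double to C2, a methylene end.

Now the right side. You see a five-membered ring with one sulfur and one nitrogen in it, and no formal charges remain. Walk round that ring and you meet C3, C7, N6, S1 and C2. The phenyl ring still stands on C7, and the methyl group still stands on C3.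

Compare the two sides and you can list the changes. Two bonds form, C7-C3 and S1-C2. On the right, C7-N6 is drawn double and C3-C2 is drawn single. Each end of the chain gains a carbon partner: C7 takes C3, and S1 takes C2.

As drawn, from left to right, this step is a 1,3-dipolar cycloaddition of a nitrile sulfide to an alkene. The path runs in one stage.

Now to the calculation, and two conventions for all that comes. Unless something else is named, barriers are counted from the complex of the two partners and given in electronic energy, in the gas phase, at B3LYP-D3(BJ)/def2-SVP. Also, by bond order is meant the Wiberg bond order in the IAO basis.

Look at C7 and C3, and at S1 and C2: 2% of the way along the stretch of the path in which the bonds change, the electronic energy at B3LYP-D3(BJ)/def2-SVP in the gas phase lies 7.8 kcal/mol above the complex of the two partners; C7-C3 measures 2.71 Å (bond order 0.05), S1-C2 measures 3.01 Å (0.06).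

Now walk on along the path. Where does the transition state lie? The transition state comes at 38% of the stretch of the path in which the bonds change. How high does it stand? The calculation finds a 13.5 kcal/mol barrier above the complex of the two partners, in electronic energy at B3LYP-D3(BJ)/def2-SVP in the gas phase. Beside that figure stands a 16.1 kcal/mol barrier above the complex of the two partners, in electronic energy at ωB97M-V/def2-TZVP//B3LYP-D3(BJ)/def2-SVP in the gas phase. How far have the two forming bonds come at that point? At the transition state the two forming bonds stand, on average, at 28% of their change in bond order; under 40% counts as early and over 60% as late, so it is early; the per cent of the stretch measures something else, the place on the way.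

Go on along the path, and keep your eye on C7-C3 and S1-C2: 51% of the way along the stretch of the path in which the bonds change, the electronic energy at B3LYP-D3(BJ)/def2-SVP in the gas phase lies 11.4 kcal/mol above the complex of the two partners; C7-C3 measures 2.10 Å (bond order 0.47), S1-C2 measures 2.60 Å (0.44).

The path goes on beyond the point at 51% of that stretch: the energy there is still 47.9 kcal/mol above the minimum at the product end of the path. The step as a whole comes to a -36.5 kcal/mol reaction energy between the minima at the two ends of the path, in electronic energy at B3LYP-D3(BJ)/def2-SVP in the gas phase. B3LYP-D3(BJ)/def2-SVP puts this step's reaction energy too high: on the same geometries ωB97M-V/def2-TZVP gives -46.1 kcal/mol.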